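The forecaster had the drawn structures, the bonds that change, the level and the medium in front of it. Every number of the calculation stayed hidden from it: energies, lengths, bond orders and orbitals alike. The step in question, with labels on the reacting atoms, is `C[CH:9]=[N+:6]=[N-:3].COC[C:4]#[C:2]C>>COC[C:4]1=[C:2](C)[C@H:9](C)[N:6]=[N:3]1`. The step drawn here, read from left to right, is a 1,3-dipolar cycloaddition of a diazo compound to an alkyne. Partner A is `C[CH:9]=[N+:6]=[N-:3]`, which bears N3, N6 and C9, and partner B is `C[C:2]#[C:4]COC`, which bears C2 and C4.

The drawing can be read atom by atom. The carbon end of the diazo group, C9, bears a methyl group and one hydrogen, N6 stands in the middle, and N3 is the terminal nitrogen. Of the two alkyne carbons, C2 bears a methyl group and C4 bears a methoxymethyl group. The bonds C9-C2 and N3-C4 form, so a five-membered ring closes that holds C9, N6, N3, C4 and C2. The triple bond between C2 and C4 becomes the double bond of that ring, and C9-N6 drops to a single bond.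

From these structures the forecaster reasoned toward a barrier. The forecaster judged C9 to be the nucleophilic end of the dipole, with its methyl group adding electron richness. It thought the alkyne essentially unactivated, with only a weak inductive pull from the methoxymethyl group. Without a strongly electron-poor partner the orbital gap should be moderate. Substituents on both alkyne carbons should encumber the approach from either side. The forecaster concluded that the barrier would lie clearly above that of a terminal or electron-poor alkyne.

Then the forecaster reasoned that C9 would lead the attack. The forecaster expected C9-C2 to be considerably more advanced than N3-C4 at the transition state. N3 should be the less nucleophilic end and should stay far from C4. The forecaster reasoned that turning a triple bond and a dipole into two sigma bonds and a ring would make the step strongly exothermic. It concluded that the transition state should be early. Both forming bonds should still be long there, and the fragments should only be starting to bend out of linearity.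

Now the calculation, beginning with the energies. From here on, energies are given in electronic energy at ωB97M-V/def2-TZVP//B3LYP-D3(BJ)/def2-SVP in the gas phase and a barrier is counted from the separated molecules, unless something else is named. The path has a single stage. The calculation offers, to begin with, a barrier of 12.1 kcal/mol at B3LYP-D3(BJ)/def2-SVP in the gas phase, in electronic energy, above the separated molecules. The figure for the comparison is a barrier of 15.2 kcal/mol at ωB97M-V/def2-TZVP//B3LYP-D3(BJ)/def2-SVP in the gas phase, in electronic energy, above the separated molecules. The blind forecast of 19.0 kcal/mol for the barrier in electronic energy above the separated molecules at ωB97M-V/def2-TZVP//B3LYP-D3(BJ)/def2-SVP in the gas phase lies 3.8 kcal/mol over the calculated value. For the whole step, from the two molecules to the ring, the calculation arrives at a -58.9 kcal/mol reaction energy at ωB97M-V/def2-TZVP//B3LYP-D3(BJ)/def2-SVP in the gas phase, in electronic energy, between the separate, relaxed molecules of the two sides.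

What does the saddle point cost each molecule? Bending each partner out of its relaxed shape carries a price, and the electronic distortion energy of partner A at B3LYP-D3(BJ)/def2-SVP in the gas phase, 16.0 kcal/mol, is larger than that of partner B, 10.4 kcal/mol. Next comes an electronic interaction energy of -14.2 kcal/mol between the two distorted partners at the transition state at B3LYP-D3(BJ)/def2-SVP in the gas phase. The frontier orbitals of the separate molecules are the next thing to read. Partner A has the HOMO of partner A at -5.7 eV at B3LYP-D3(BJ)/def2-SVP and the LUMO of partner A at -1.2 eV at B3LYP-D3(BJ)/def2-SVP. Partner B has the HOMO of partner B at -7.0 eV at B3LYP-D3(BJ)/def2-SVP and the LUMO of partner B at 0.8 eV at B3LYP-D3(BJ)/def2-SVP. Pairing them across the two molecules, the gap from the HOMO of partner B to the LUMO of partner A at B3LYP-D3(BJ)/def2-SVP, 5.8 eV, is smaller than the gap from the HOMO of partner A to the LUMO of partner B at B3LYP-D3(BJ)/def2-SVP, 6.5 eV.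

The geometry of the saddle point comes next. On the carbon side the optimised structure has C9-C2 measuring 2.26 Å at the transition state. The forecast of 2.25 Å for C9-C2 is 0.01 Å shorter than the calculated value and counts as a hit. On the nitrogen side it has N3-C4 measuring 2.34 Å. The forecast of 2.55 Å for N3-C4 is 0.21 Å longer than the calculated value. The finished ring, for reference, has C9-C2 measuring 1.50 Å at the product end of the path and N3-C4 measuring 1.43 Å.

How far have the bonds come at that point? Charges are IAO charges and bond orders are Wiberg bond orders in the IAO basis, at B3LYP-D3(BJ)/def2-SVP. Between the molecules, partner A has given up 0.10 e of charge at the transition state, and partner B has taken up 0.10 e of charge at the transition state. The new links show C9-C2 with a bond order of 0.29 at the transition state and N3-C4 with a bond order of 0.23. The bonds already present in the partners show C9-N6 with a bond order of 1.31, C2-C4 with a bond order of 2.50 and N6-N3 with a bond order of 2.28. Measured against the whole path, C9-C2 has made 29% of its change in bond order, and N3-C4 has made 21% of its change in bond order. The calculation also assigns a synchronicity of 0.85 at the transition state. On average the two forming bonds stand at 25% of their change in bond order at the transition state. The blind forecast that the transition state would be early holds: the transition state is early.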